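In the sulfine `C/[C:8](C1OCCO1)=[S+:7]\[O-:9]`, C8 carries a methyl group and a dioxolane ring, joined through the carbon between its two oxygen atoms. C8 is double-bonded to S7, which holds the terminal oxygen O9. S7 bears the formal positive charge and O9 the formal negative charge. In the alkene `FC(F)(F)[CH:4]=[CH2:1]`, C4 carries the trifluoromethyl group and C1 is a methylene end.

What do the two partners become? The reaction as drawn is `C/[C:8](C1OCCO1)=[S+:7]\[O-:9].FC(F)(F)[CH:4]=[CH2:1]>>C[C@@:8]1(C2OCCO2)[S:7][O:9][C@H:4](C(F)(F)F)[CH2:1]1`. C8-C1 forms and O9-C4 forms in the same step. C8-S7 drops to a single bond, and C1-C4 drops to a single bond. The new ring of the product holds five atoms: C8, S7, O9, C4 and C1. As drawn, from left to right, this step is a 1,3-dipolar cycloaddition of a sulfine (a thiocarbonyl oxide) to an alkene.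

What might one guess from these structures alone? The forecaster judged the sulfine a rather stable dipole. It thought the alkene unactivated apart from its trifluoromethyl group. It inferred its barrier from these two points. For the energy of the whole step, the forecaster reasoned that two pi bonds would become two sigma bonds, one of them between carbons. It thought the sulfur-oxygen single bond of the new ring would be weak. It concluded that the net release should stay within bounds.

How high is the saddle point? Energies are given in electronic energy at ωB97M-V/def2-TZVP//B3LYP-D3(BJ)/def2-SVP in the gas phase, unless something else is named, and a barrier is counted from the separated molecules. The calculation arrives at a barrier in electronic energy above the separated molecules at ωB97M-V/def2-TZVP//B3LYP-D3(BJ)/def2-SVP in the gas phase that comes to 23.0 kcal/mol. The blind forecast of 21.0 kcal/mol for the barrier in electronic energy above the separated molecules at ωB97M-V/def2-TZVP//B3LYP-D3(BJ)/def2-SVP in the gas phase came out 2.0 kcal/mol too low, which counts as a hit.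

Which value belongs to which kind of energy? First comes a barrier in electronic energy with zero-point energy above the separated molecules at ωB97M-V/def2-TZVP//B3LYP-D3(BJ)/def2-SVP in the gas phase that comes to 24.3 kcal/mol. Then stands a barrier in enthalpy above the separated molecules at ωB97M-V/def2-TZVP//B3LYP-D3(BJ)/def2-SVP in the gas phase that comes to 23.6 kcal/mol. The step to free energy brings a barrier in free energy (harmonic, 1 atm) above the separated molecules at ωB97M-V/def2-TZVP//B3LYP-D3(BJ)/def2-SVP in the gas phase that comes to 38.1 kcal/mol. The treatment of low modes after Grimme places the entropy of each vibration between that of a harmonic oscillator and that of a free rotor, nearer the rotor the softer the vibration, while zero-point energy and enthalpy stay harmonic. That treatment yields a barrier in free energy (low modes after Grimme, 1 atm) above the separated molecules at ωB97M-V/def2-TZVP//B3LYP-D3(BJ)/def2-SVP in the gas phase that comes to 38.8 kcal/mol. The choice of standard state gives a barrier in free energy (harmonic, 1 M) above the separated molecules at ωB97M-V/def2-TZVP//B3LYP-D3(BJ)/def2-SVP in the gas phase that comes to 36.2 kcal/mol and a barrier in free energy (low modes after Grimme, 1 M) above the separated molecules at ωB97M-V/def2-TZVP//B3LYP-D3(BJ)/def2-SVP in the gas phase that comes to 36.9 kcal/mol.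

From where is the climb counted? A second zero brings a barrier in electronic energy above the complex of the two partners at ωB97M-V/def2-TZVP//B3LYP-D3(BJ)/def2-SVP in the gas phase that comes to 25.2 kcal/mol. The same zero carries a barrier in free energy (harmonic, 1 atm) above the complex of the two partners at ωB97M-V/def2-TZVP//B3LYP-D3(BJ)/def2-SVP in the gas phase that comes to 29.7 kcal/mol.

Where does the step lead? The path has a reaction energy in electronic energy between the minima at the two ends of the path at ωB97M-V/def2-TZVP//B3LYP-D3(BJ)/def2-SVP in the gas phase that comes to -31.9 kcal/mol. The geometry method has a reaction energy in electronic energy between the minima at the two ends of the path at B3LYP-D3(BJ)/def2-SVP in the gas phase that comes to -37.2 kcal/mol. The step has a reaction energy in electronic energy between the separate, relaxed molecules of the two sides at ωB97M-V/def2-TZVP//B3LYP-D3(BJ)/def2-SVP in the gas phase that comes to -36.6 kcal/mol. The blind forecast of -18.0 kcal/mol for the reaction energy in electronic energy between the separate, relaxed molecules of the two sides at ωB97M-V/def2-TZVP//B3LYP-D3(BJ)/def2-SVP in the gas phase came out 18.6 kcal/mol too high.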